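`C[N+:9](=[CH2:6])[C-:7](C#N)[CH:4]=[O:3]>>C[N:9]1[CH2:6][O:3][CH:4]=[C:7]1C#N`

`C[N+:9](=[CH2:6])[C-:7](C#N)[C:4](C1OCCO1)=[O:3]>>C[N:9]1[CH2:6][O:3][C:4](C2OCCO2)=[C:7]1C#N`

One class holds both reactions shown: taken from left to right as drawn, either one is a ring closure of an acyl azomethine ylide to a 4-oxazoline.

Both reactions share one chain of reacting atoms, C6, N9, C7, C4 and O3, with a methyl group on N9 and a cyano group on C7. On the left-hand side of the hydrogen member and of the 1,3-dioxolan-2-yl member stands an open-chain acyl azomethine ylide: C6 is a methylene end doubly bonded to N9, N9 bears a formal positive charge, C7 bears a formal negative charge, and C4 is a carbonyl carbon doubly bonded to O3. On the right-hand side stands a neutral ring compound. Its ring has five members. The right-hand side has one bond that the left-hand side lacks: C6-O3 forms and closes the ring. No pair of atoms bonded on the left-hand side is parted on the right-hand side, and both formal charges are gone. N9-C6 drops to a single bond, C4-O3 drops to a single bond, and C7-C4 rises to a double bond. The one group that is changed stands on C4: a hydrogen atom in the hydrogen member, and in the 1,3-dioxolan-2-yl member a ring bonded through the carbon between its two oxygens. On each side it stands directly on C4, an atom whose bonds change.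

Lower means further towards the negative; at 1.0 kcal/mol or less apart, two reaction energies are too close to call; neither the kind of energy nor the level changes: each number is an electronic reaction energy at B3LYP-D3(BJ)/def2-SVP; the four numbers rest on the structures optimised in the gas phase; a reaction energy is, for both members, the difference between the reactant and the product, each at its lowest located minimum, left-hand side subtracted from right-hand side.

The reaction energies in the gas phase are -0.3 kcal/mol (the hydrogen member) and -1.8 kcal/mol (the 1,3-dioxolan-2-yl member); the difference comes to 1.5 kcal/mol, and the lower value belongs to the 1,3-dioxolan-2-yl member.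

In a conductor-like polarizable continuum model of acetonitrile the hydrogen member shows a reaction energy of 3.9 kcal/mol, the 1,3-dioxolan-2-yl member one of 2.1 kcal/mol; the 1,3-dioxolan-2-yl member's reaction energy is the lower of the two, by 1.8 kcal/mol.

On paper, the 1,3-dioxolan-2-yl member's reaction forwards and the hydrogen member's backwards add up to an exchange, whose energy is the 1,3-dioxolan-2-yl member's reaction energy less the hydrogen member's.

On going from the gas phase to the conductor-like model of acetonitrile the reaction energy of the hydrogen member shifts by +4.2 kcal/mol, the one of the 1,3-dioxolan-2-yl member by +3.9 kcal/mol; that takes the difference from -1.5 kcal/mol to -1.8 kcal/mol: a change of 0.3 kcal/mol.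

From 33 reactions of this class 30 pairs were formed and counted: the median shift of a reaction energy is 4.0 kcal/mol in size, the median change of a difference 0.6 kcal/mol; eight in ten differences change by 0.7 kcal/mol or less; 23 pairs can be ranked in the gas phase, and in the conductor-like model of acetonitrile the ranking is unchanged in 21, reversed in none and lost, as too close, in 2; this pair is one of the pairs counted for the class.

On a further pair from this class, take the difference in the conductor-like model of acetonitrile to be its value in the gas phase: within 0.7 kcal/mol of that value eight times out of ten; in 21 of the 23 ranked pairs the lower member stays the same; for a single reaction energy the median shift is 4.0 kcal/mol: at least twice a difference's 0.6 kcal/mol; the counts compare one setting with the other and give no verdict on the continuum model.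

This pair's own difference changes by 0.3 kcal/mol between the two settings, within the rule's 0.7 kcal/mol; the ranking is the same both times: the 1,3-dioxolan-2-yl member lies lower in the gas phase and in the conductor-like model of acetonitrile.

How often such an estimate holds was counted on some computed cases of the class; for further cases it may hold less often.

B3LYP-D3(BJ)/def2-SVP puts the gas-phase reaction energies too high: on the same geometries ωB97M-V/def2-TZVP gives -7.3 kcal/mol for the hydrogen member and -8.5 kcal/mol for the 1,3-dioxolan-2-yl member. In acetonitrile that makes -3.1 kcal/mol for the hydrogen member and -4.6 kcal/mol for the 1,3-dioxolan-2-yl member, which is downhill, not uphill.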